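A: Here is the step as drawn: `Fc1cccc(S[C:2]([O:4][CH2:5][CH:9]=[CH2:3])=[S:8])c1>>Fc1cccc(S[C:2](=[O:4])[S:8][CH2:3][CH:9]=[CH2:5])c1`. On the left, C2 carries three groups: S8 as a double bond, O4, and a second sulfur that bears a fluorophenyl ring. O4 also carries an allyl chain, with the methylene end C5 on oxygen, then C9, then the terminal alkene carbon C3.

B: Which bonds must change across the arrow?

A: S8-C3 forms and O4-C5 breaks. C2-O4 rises to a double bond, and S8-C2 drops to a single bond. Along the chain, C5-C9 rises to a double bond, and C9-C3 drops to a single bond.

B: So what kind of step is this?

A: The step drawn here, read from left to right, is a concerted [3,3] rearrangement of an O-allylic thiono compound to the S-allylic thiolo compound.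

B: Where was the geometry found?

A: The saddle point and the minima on both sides were optimised at B3LYP-D3(BJ)/def2-SVP in gas phase, and every other level is a single point on those geometries. At the saddle point the reacting atoms form a ring of six atoms, in a boat.

B: How high is the barrier at the geometry's own level? How far does the number differ at the other levels? And what of the reaction energy?

A: Read every energy as electronic energy at B3LYP-D3(BJ)/def2-SVP in the gas phase unless the sentence names something else, and every barrier as measured from the reactant at its lowest located minimum.

B: Take the shifts before the barriers. What does a new basis set do with the same functional?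

A: Here, from B3LYP-D3(BJ)/def2-SVP to B3LYP-D3(BJ)/def2-TZVP//B3LYP-D3(BJ)/def2-SVP the barrier, counted from the reactant at its lowest located minimum, falls by 1.9 kcal/mol; both barriers are in electronic energy in the gas phase.

B: And with one functional after another?

A: Take the first of them: from B3LYP-D3(BJ)/def2-SVP to M06-2X/6-31G(d)//B3LYP-D3(BJ)/def2-SVP the barrier, counted from the reactant at its lowest located minimum, rises by 6.7 kcal/mol; both barriers are in electronic energy in the gas phase. The next one is this: from B3LYP-D3(BJ)/def2-SVP to ωB97M-V/def2-TZVP//B3LYP-D3(BJ)/def2-SVP the barrier, counted from the reactant at its lowest located minimum, rises by 5.2 kcal/mol; both barriers are in electronic energy in the gas phase. The remaining level completes the series: from B3LYP-D3(BJ)/def2-SVP to ωB97X-D/6-311+G(d,p)//B3LYP-D3(BJ)/def2-SVP the barrier, counted from the reactant at its lowest located minimum, rises by 4.5 kcal/mol; both barriers are in electronic energy in the gas phase.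

B: Now the barriers themselves, in that same order.

A: Level after level on the same structures (the saddle point and the minima on both sides, from B3LYP-D3(BJ)/def2-SVP), the barrier in electronic energy above the reactant at its lowest located minimum in the gas phase reads 26.3 kcal/mol at B3LYP-D3(BJ)/def2-SVP, 24.4 kcal/mol at B3LYP-D3(BJ)/def2-TZVP, 33.0 kcal/mol at M06-2X/6-31G(d), 31.5 kcal/mol at ωB97M-V/def2-TZVP and 30.8 kcal/mol at ωB97X-D/6-311+G(d,p).

B: What about the energy of the product relative to the reactant?

A: For this step the calculation arrives at a reaction energy between the reactant and the product, each at its lowest located minimum, in electronic energy at B3LYP-D3(BJ)/def2-SVP in the gas phase that comes to -12.4 kcal/mol. Next comes a reaction energy between the reactant and the product, each at its lowest located minimum, in electronic energy at B3LYP-D3(BJ)/def2-TZVP//B3LYP-D3(BJ)/def2-SVP in the gas phase that comes to -15.0 kcal/mol. Then there is a reaction energy between the reactant and the product, each at its lowest located minimum, in electronic energy at M06-2X/6-31G(d)//B3LYP-D3(BJ)/def2-SVP in the gas phase that comes to -10.5 kcal/mol. The step also has a reaction energy between the reactant and the product, each at its lowest located minimum, in electronic energy at ωB97M-V/def2-TZVP//B3LYP-D3(BJ)/def2-SVP in the gas phase that comes to -13.6 kcal/mol. The series closes with a reaction energy between the reactant and the product, each at its lowest located minimum, in electronic energy at ωB97X-D/6-311+G(d,p)//B3LYP-D3(BJ)/def2-SVP in the gas phase that comes to -13.5 kcal/mol.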